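Which bonds have to be made and broken, label by label, in `N#[C:3][CH2:2]/[C:8](N)=[CH:4]/N>>N#[C:3][CH:4](N)[C:8](N)=[CH2:2]`? A class here gathers steps in which the same bonds change; in this step a carbon-carbon bond forms, a carbon-carbon bond breaks, a carbon-carbon single bond becomes a double bond and a carbon-carbon double bond becomes a single bond; its fellow members are steps that start from one molecule, from two public data sets, recomputed here. The class takes in which changing bonds share an atom and leaves out all else in a structure; in size the members go up to 10 non-hydrogen atoms.

You can read the changes straight off the labels on the two sides. C4-C3 forms and C2-C3 breaks. C2-C8 rises to a double bond, and C8-C4 drops to a single bond.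

What is the reactant? It is an open chain with no ring anywhere. C8 and C4 share the double bond as drawn, and each of these two carbons bears an amino group. The remaining substituent on C4 is a hydrogen. The third neighbour of C8 is C2, a methylene carbon with two hydrogens. C2 in turn holds C3, the carbon of a cyano group, with its triple bond to nitrogen.

Now take C3 as your anchor. Its neighbours in the reactant are C2 and nitrogen; in the product they are C4 and nitrogen. Look also at C2 and C4: both are bonded to C8 on each side of the arrow, and neither structure has them bonded to each other.

What is new in the product? C4 now bears the cyano group, an amino group and one hydrogen, and C2 is a methylene end on the new double bond to C8.

What lies between the two structures? At the saddle point the reacting atoms C2, C3, C4 and C8 form a ring of four atoms.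

B3LYP-D3(BJ)/def2-SVP for energies, geometries and harmonic frequencies alike, an ideal gas at 298.15 K and 1 atm; in this class one molecule passes through the saddle point, and barriers count from the minimum at the reactant end of the path. The Gibbs free energy of activation is the electronic barrier plus the changes in zero-point energy and thermal enthalpy, plus the entropy term, which is minus the temperature times the change in entropy. This step has an electronic barrier of 75.1 kcal/mol; in free energy it stands at 75.0 kcal/mol: a correction of -0.1 kcal/mol. Over 812 counted steps of the class: a median correction of -2.1 kcal/mol, -3.8 kcal/mol to -0.1 kcal/mol for four in five; this step's correction lies at the upper end of that range. An estimate for a further step of the class: its electronic barrier with 2.1 kcal/mol taken off, give or take 2.0 kcal/mol; at least four counted steps in five bear that out. What the median correction gives here, 73.0 kcal/mol, misses the computed 75.0 kcal/mol by 2.0 kcal/mol: inside the margin.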